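`F[C:8]1=[CH:7][C@@H:1]2[CH:9]=[CH:11][C@H:3]1[CH2:2][CH2:5]2`

Start with what you can read straight off the drawing. A fluorine sits on C8. C8 carries a double bond to C7 and a single bond to the bridgehead C3. The other bridgehead is C1, and it is bonded to C7, to C9 and to C5. C9 and C11 share the second ring double bond, and C11 is joined to C3. Neither bridgehead carries a substituent: each has one hydrogen. The two methylene groups C2 and C5 form the saturated bridge, with C2 on C3 and C5 on C1. So what stands next to the reacting atoms? On one side the fluorinated carbon C8 touches C3 directly. On the other side C7, with its hydrogen, touches C1.

Here is the step as drawn, with labels on the reacting atoms: `F[C:8]1=[CH:7][C@@H:1]2[CH:9]=[CH:11][C@H:3]1[CH2:2][CH2:5]2>>F[c:8]1[cH:7][cH:1][cH:9][cH:11][cH:3]1.[CH2:2]=[CH2:5]`. Now read the changes off it. C1-C5 breaks. C3-C2 breaks. C2-C5 rises to a double bond. The carbons C1, C7, C8, C3, C11 and C9 stay together as the ring, and the fluorine stays on C8. On the right of the arrow that ring is drawn as the arene `Fc1ccccc1`, and the two bridge carbons stand alone as `C=C`. The drawing tells you what changes. It says nothing on the cost of these changes or on their order.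

As drawn, from left to right, this step is a retro-Diels-Alder loss of an alkene from a bicyclooctadiene to an arene.

What would one expect from these structures alone? The forecaster pictured the two ring double bonds and the two breaking bonds reorganizing as one event, so it expected a single transition state with no intermediate. The forecaster reasoned that both bonds would have to stretch clearly before the new pi systems could form, and it expected the barrier to come from that stretching. It reasoned that the new ring would feel its gain only once the bonds were clearly broken, and it concluded that the transition state would be central. The fluorine should matter too. The forecaster argued that its lone pairs could donate into the growing pi system next to C3. It mistakenly thought that C3 would tolerate partial radical or cationic character better than C1 (that donation in fact stabilizes such character at C1, through the C7-C8 double bond, and not at C3), and so it expected C3-C2 to stretch ahead of C1-C5.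

Now follow the path. Unless something else is named, an energy here is an electronic energy at B3LYP-D3(BJ)/def2-SVP in the gas phase, and a barrier is counted from the minimum at the reactant end of the path. By bond order is meant the Wiberg bond order in the IAO basis, by charge the IAO charge.

Watch the bonds from the bridge to C1 and C3 on the climb: 25% into the stretch of the path in which the bonds change, the electronic energy at B3LYP-D3(BJ)/def2-SVP in the gas phase stands at 22.7 kcal/mol above the minimum at the reactant end of the path; C1-C5 is 1.92 Å long (bond order 0.73), C3-C2 is 1.91 Å long (0.73).

Where does the transition state lie? The transition state lies at 44% of the stretch of the path in which the bonds change. How high is it? The climb to that saddle point comes out as a 29.0 kcal/mol barrier in electronic energy above the minimum at the reactant end of the path at B3LYP-D3(BJ)/def2-SVP in the gas phase. Beside it stands a 35.3 kcal/mol barrier in electronic energy above the minimum at the reactant end of the path at ωB97M-V/def2-TZVP//B3LYP-D3(BJ)/def2-SVP in the gas phase. The blind forecast of 40.0 kcal/mol for the barrier in electronic energy above the minimum at the reactant end of the path at B3LYP-D3(BJ)/def2-SVP in the gas phase was 11.0 kcal/mol too high. As for its place on the path, the blind forecast that the transition state would be central holds: judged by how far the bond changes have come, the transition state is central.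

Do the two bridge bonds change together or one after the other? Look at the saddle point itself: at the transition state, C1-C5 and C3-C2 are about equally far along. Follow each bond on its own: C1-C5 is half changed at 44% of the stretch of the path in which the bonds change; C3-C2 is half changed at 44% of that stretch. On the sequence: the blind forecast that C3-C2 would change before C1-C5 along the path does not hold: along the path C1-C5 and C3-C2 change together. The shape of the path gets its answer as well: the forecast that the path would run in one stage holds: along the path the bonds change in one stage.

What is there to look at next? Beyond the saddle point, stay with the same two bonds: 73% into the stretch of the path in which the bonds change, the electronic energy at B3LYP-D3(BJ)/def2-SVP in the gas phase stands at 18.8 kcal/mol above the minimum at the reactant end of the path; C1-C5 is 2.38 Å long (bond order 0.15), C3-C2 is 2.38 Å long (0.15). At 73% of that stretch the path is not yet at its end: the energy there lies 27.2 kcal/mol above the minimum at the product end of the path. The step has a reaction energy in electronic energy between the minima at the two ends of the path at B3LYP-D3(BJ)/def2-SVP in the gas phase that comes to -8.4 kcal/mol.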